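`CO[C:1]1=[C:4](Cl)[C:10](=[O:5])[C:2](=[O:8])[N:6]1C`

Look at what sits around C2 in this drawing: `CO[C:1]1=[C:4](Cl)[C:10](=[O:5])[C:2](=[O:8])[N:6]1C>>CO/[C:1]([C:4](Cl)=[C:10]=[O:5])=[N:6]\C.[C-:2]#[O+:8]`. On the left, C2 is a carbonyl carbon bearing O8, and it is bonded to N6 and C10. N6 carries a methyl group and is bonded to C1 as well. C10 is a second carbonyl carbon, bearing O5, right next to C2. C1 holds the methoxy group, and C4 holds the chlorine. The ring has five atoms: N6, C1, C4, C10 and C2.

Now compare the right side. Which bonds must break? N6-C2 and C2-C10 break, so C2 leaves with O8 as carbon monoxide. What happens to the chain left behind? As drawn, N6-C1 rises to a double bond, C10-C4 rises to a double bond, and C4-C1 drops to a single bond, while in the departing carbon monoxide C2-O8 rises to a triple bond.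

The step drawn here, read from left to right, is a loss of carbon monoxide from a pyrrole-2,3-dione to an imidoylketene.

The saddle point and the minima on both sides were optimised at B3LYP-D3(BJ)/def2-SVP, and each other level you meet here is a single point on those structures. So you have three questions. How high is the barrier at the geometry's own level? What does each other level do to that value? And what energy separates the two sides?

Energies are given in electronic energy at B3LYP-D3(BJ)/def2-SVP in the gas phase and a barrier is counted from the reactant at its lowest located minimum, unless something else is named.

Take the shifts before the values. What does B3LYP/def2-SVP do? With B3LYP-D3(BJ)/def2-SVP as the reference, B3LYP/def2-SVP//B3LYP-D3(BJ)/def2-SVP moves the barrier, counted from the reactant at its lowest located minimum, by no more than 0.5 kcal/mol, in electronic energy in the gas phase: the two values count as about the same.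

Now change the basis set. What do you get at B3LYP-D3(BJ)/6-31G(d)? With B3LYP-D3(BJ)/def2-SVP as the reference, B3LYP-D3(BJ)/6-31G(d)//B3LYP-D3(BJ)/def2-SVP gives a barrier, counted from the reactant at its lowest located minimum, that is 2.7 kcal/mol lower, in electronic energy in the gas phase.

And at B3LYP/6-31G(d)? With B3LYP-D3(BJ)/def2-SVP as the reference, B3LYP/6-31G(d)//B3LYP-D3(BJ)/def2-SVP gives a barrier, counted from the reactant at its lowest located minimum, that is 2.2 kcal/mol lower, in electronic energy in the gas phase.

And the last one? With B3LYP-D3(BJ)/def2-SVP as the reference, ωB97X-D/6-311+G(d,p)//B3LYP-D3(BJ)/def2-SVP gives a barrier, counted from the reactant at its lowest located minimum, that is 1.2 kcal/mol higher, in electronic energy in the gas phase.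

So what are the barriers themselves? Begin at the geometry's own level, where the reactant faces a 50.3 kcal/mol barrier in electronic energy above the reactant at its lowest located minimum at B3LYP-D3(BJ)/def2-SVP in the gas phase. Next in your list stands a 50.8 kcal/mol barrier in electronic energy above the reactant at its lowest located minimum at B3LYP/def2-SVP//B3LYP-D3(BJ)/def2-SVP in the gas phase. The calculation then gives a 47.6 kcal/mol barrier in electronic energy above the reactant at its lowest located minimum at B3LYP-D3(BJ)/6-31G(d)//B3LYP-D3(BJ)/def2-SVP in the gas phase. After that you read a 48.1 kcal/mol barrier in electronic energy above the reactant at its lowest located minimum at B3LYP/6-31G(d)//B3LYP-D3(BJ)/def2-SVP in the gas phase. The list closes with a 51.5 kcal/mol barrier in electronic energy above the reactant at its lowest located minimum at ωB97X-D/6-311+G(d,p)//B3LYP-D3(BJ)/def2-SVP in the gas phase.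

Now the third question, with carbon monoxide and the imidoylketene counted as separate molecules. In the same order of levels, you start from a reaction energy that comes to 46.2 kcal/mol in electronic energy between the separate, relaxed molecules of the two sides at B3LYP-D3(BJ)/def2-SVP in the gas phase. Next you have a reaction energy that comes to 42.3 kcal/mol in electronic energy between the separate, relaxed molecules of the two sides at B3LYP/def2-SVP//B3LYP-D3(BJ)/def2-SVP in the gas phase. Then stands a reaction energy that comes to 44.2 kcal/mol in electronic energy between the separate, relaxed molecules of the two sides at B3LYP-D3(BJ)/6-31G(d)//B3LYP-D3(BJ)/def2-SVP in the gas phase. The following entry is a reaction energy that comes to 40.3 kcal/mol in electronic energy between the separate, relaxed molecules of the two sides at B3LYP/6-31G(d)//B3LYP-D3(BJ)/def2-SVP in the gas phase. Your final value is a reaction energy that comes to 40.7 kcal/mol in electronic energy between the separate, relaxed molecules of the two sides at ωB97X-D/6-311+G(d,p)//B3LYP-D3(BJ)/def2-SVP in the gas phase.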